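The bonds to be made and unmade in `CC(=O)[N-:9]/[N+:3](C)=[N:1]/C1CC1.C[CH:6]=[CH2:7]>>CC(=O)[N:9]1[N:3](C)[N:1](C2CC2)[C@@H:6](C)[CH2:7]1` are four: N1-C6 and N9-C7 form, while N1-N3 and C6-C7 each drop to a single bond. The step drawn here, read from left to right, is a 1,3-dipolar cycloaddition of an azimine to an alkene.

The azimine `CC(=O)[N-:9]/[N+:3](C)=[N:1]/C1CC1` is an open chain of three nitrogen atoms, N9, N3 and N1. N9, at one terminus, carries the formal negative charge and an acetyl group. N3, the central atom, carries the formal positive charge and a methyl group. N1, at the other terminus, is joined to N3 by the drawn double bond and bears a cyclopropyl group. The alkene `[CH2:7]=[CH:6]C` is propene: C6 bears a methyl group and one hydrogen, and C7 is a methylene end with two hydrogens.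

The labels fix the pairing of the termini. N1, with its cyclopropyl group, meets C6, with its methyl group, and N9, with its acetyl group, meets C7. The opposite pairing is a different step and lies outside this account. N3 takes on no new partner: it stays bonded to N9 and to N1, and its methyl group stays in place.

The product `CC(=O)[N:9]1[CH2:7][C@H:6](C)[N:1](C2CC2)[N:3]1C` holds a five-membered ring of three nitrogen atoms and two carbon atoms, and every bond of that ring is drawn single. The formal charges of the azimine are gone from it. N9 keeps its acetyl group, N1 keeps its cyclopropyl group, and the three-membered ring of that group stays intact as drawn. C6, now bonded to N1, C7, its methyl group and one hydrogen, is drawn as a stereocentre. C7 is a methylene group of the ring, bonded to N9.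

The drawings give the two end points alone. The step between them runs through a transition state of endo shape.

Counted from the complex of the two partners, the energies are electronic, at B3LYP-D3(BJ)/def2-SVP in the gas phase; how far a bond has come is measured by the share made of its change in Wiberg bond order from end to end of the path. The barrier comes to 14.3 kcal/mol, the reaction energy to -28.6 kcal/mol. At the saddle point N1-C6 measures 2.17 Å (bond order 0.37) and N9-C7 measures 2.07 Å (bond order 0.39). At the saddle point the two forming bonds have come 39% of their way on the mean; its class, 45 steps computed alike, has a median of 39%, with eight of ten from 35% to 41%: this step lies inside that span. Halved at the median of their reaction energies, -26.9 kcal/mol, these steps show a median of 38% at the saddle points of the more downhill half and of 40% in the other half: in this class the bonds have come less far at the saddle points of the more downhill steps; this step is of the more downhill half. Three classes, computed alike and ordered by their median reaction energies, each with that median and, behind it, the median of how far the bonds have come at its saddle points: a loss of carbon dioxide from a dioxazolone to an isocyanate (the Lossen type), 65 steps: -46.0 kcal/mol, 45%; this step's class, 45 steps: -26.9 kcal/mol, 39%; a Cope rearrangement, 509 steps: -2.0 kcal/mol, 49%.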